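Notes to self on `C=C[C:5](N)=[O:2].C[CH2:7][CH2:4][NH2:9]>>[NH:9]=[CH2:4].C=C[C:5](N)([OH:2])[CH2:7]C`. On seeing the structures, the forecaster thought of a cyclic group transfer between the two reactants. What the drawing itself says is this. The reactants are `C=C[C:5](N)=[O:2]` and `C[CH2:7][CH2:4][NH2:9]`, the products `[NH:9]=[CH2:4]` and `C=C[C:5](N)([OH:2])[CH2:7]C`. Two bonds form, C7-C5 and H9-O2. Two bonds break, C4-C7 and N9-H9. In the products C4-N9 is drawn double and C5-O2 is drawn single. The reacting atoms O2, C5, C7, C4, N9 and H9 make a ring of six atoms at the transition state.

Now the reasoning behind the guesses. The forecaster reasoned that the carbonyl carbon, sitting between an amino group and a vinyl group, would be a poor electrophile. It reasoned that an unactivated carbon-carbon single bond would have to be given up. The forecaster pictured the migrating carbon as an unstabilised primary alkyl centre that would carry carbanion-like character. A high barrier was expected from all this, as the forecaster thought usual for alkyl transfer through a cyclic array without activation. The forecaster assumed that the products would lie above the reactants in energy, so the transition state should look like the products. H9 was expected to sit largely on O2. The bond from C4 to C7 should be strongly stretched, with the imine close to complete. The new bond from C7 to C5 should be somewhat shorter than the breaking one, though it was thought to remain incomplete.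

The saddle point and the energies are the RGD1 data set's: electronic energies at B3LYP-D3/TZVP in the gas phase, each side as the set optimised it, each molecule on its own. The set assigned the saddle point to this reaction with a trained classifier and reports no path followed from it at a DFT level. Bond orders (Wiberg, IAO basis) and IAO charges are ours, at B3LYP-D3(BJ)/def2-SVP on the set's geometries.

Geometry of the two carbon-carbon bonds comes up now. For the forming bond, the optimised saddle point has C7-C5 measuring 2.62 Å at the transition state. The forecast of 2.05 Å for C7-C5 is 0.57 Å shorter than the calculated value. The breaking bond shows up with C4-C7 measuring 2.57 Å. On this second distance, the forecast of 2.25 Å for C4-C7 is 0.32 Å shorter than the calculated value.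

The hydrogen sits between its two heteroatoms, with H9-O2 measuring 1.08 Å and N9-H9 measuring 1.44 Å. The bond orders go with these lengths: the bond order of C7-C5 at the transition state, 0.27, is smaller than that of H9-O2, 0.57, and the bond order of N9-H9 at the transition state, 0.31, is larger than that of C4-C7, 0.22. The two bonds that only change order are worth noting as well; the saddle point carries a C4-N9 bond order of 1.72 at the transition state and a C5-O2 bond order of 1.24.

How far has each changing bond come? For the two carbon-carbon bonds, C7-C5 stands at 28% of its change in bond order, and C4-C7 stands at 78% of its change in bond order. For the hydrogen, H9-O2 stands at 65% of its change in bond order, and N9-H9 stands at 67% of its change in bond order. The comparisons that can be made all involve the new carbon-carbon bond: C4-C7 is further along than C7-C5 at the transition state, and at the transition state, H9-O2 is further along than C7-C5. As an overall figure, the four forming and breaking bonds have made 60% of their change in bond order on average at the transition state. About where the saddle point sits between the two sides, the blind forecast that the transition state would be late does not hold: the transition state is central.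

Energies to close. The two sides are separated by a 29.3 kcal/mol reaction energy. The way back has a reverse barrier of 50.4 kcal/mol above the separate products. In the forward direction the calculation gives a barrier above the separate reactants that comes to 79.7 kcal/mol. Set against that number, the blind forecast of 75.0 kcal/mol for the barrier lies 4.7 kcal/mol under the calculated value. A second calculation, at the more reliable ωB97M-V/def2-TZVP//B3LYP-D3(BJ)/def2-SVP and with each molecule at its lowest located minimum, gives this step a forward barrier of 89.6 kcal/mol.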